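How far along its path does the saddle point of this step lie, and where does that place the step among its like?

The groups at the reacting atoms can be read straight off the drawn reaction, `c1coc([C:2]2=[CH:8][CH:1]=[CH:7][C@H:6]2[SiH3:9])n1>>c1coc([C@@:2]2([SiH3:9])[CH:6]=[CH:7][CH:1]=[CH:8]2)n1`. In the reactant, `[SiH3:9][C@@H:6]1[CH:7]=[CH:1][CH:8]=[C:2]1c1ncco1`, a silyl group sits on C6: Si9 with its three hydrogens. C6 also bears one hydrogen. Directly next to C6 stands C2, which bears an oxazole ring, joined through the ring carbon that lies between the ring oxygen and the ring nitrogen. The other neighbour of C6 is C7. C7, C1 and C8 each bear one hydrogen and no further group. Five carbons make up the carbon ring, in the sequence C2, C8, C1, C7, C6, and C6 is its one saturated member. As drawn, C2-C8 and C1-C7 are the double bonds of that ring, and C8-C1 and C6-C7 are single bonds.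

As drawn, from left to right, this step is a [1,5]-sigmatropic shift of a silyl group around a cyclopentadiene ring.

The account of the step goes atom by atom. Si9 leaves C6 and arrives at C2, the neighbouring ring carbon that bears the oxazole ring. Si9-C2 forms and Si9-C6 breaks in the same step. One new bond to silicon thus replaces one old bond to silicon, and the silyl group keeps its three hydrogens. The ring bonds change with it: C6-C7 rises to a double bond and C8-C1 rises to a double bond, and in the same step C2-C8 drops to a single bond and C1-C7 drops to a single bond.

The product is `[SiH3:9][C:2]1(c2ncco2)[CH:6]=[CH:7][CH:1]=[CH:8]1`. Its saturated ring carbon is C2, which now bears the silyl group and the oxazole ring on one atom and has no hydrogen. C6 bears one hydrogen and is now a member of a double bond, as are C7, C1 and C8. The oxazole ring is drawn alike on both sides and holds no labelled atom. Reactant and product are isomers, and each is drawn with no formal charge.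

At B3LYP-D3(BJ)/def2-SVP in the gas phase: electronic energies, counted from the minimum at the reactant end of the path; a bond's progress is the share made of its change in Wiberg bond order between the path's two ends. 18.0 kcal/mol is the barrier, +9.3 kcal/mol the reaction energy. At the saddle point Si9-C2 measures 2.15 Å (bond order 0.42) and Si9-C6 measures 2.21 Å (bond order 0.38). On the mean the two forming and breaking bonds have come 56% of their way at the saddle point; the 152 steps of its class computed alike show a median of 51%, eight of ten between 49% and 54%: this step lies over the upper end of that span. These steps split at their median reaction energy, +1.4 kcal/mol: the half with the lower reaction energies has its saddle points at a median of 50%, the other half at 52%: in this class the bonds have come less far at the saddle points of the steps with the lower reaction energies; this step is of the half with the higher reaction energies. Three classes computed alike, in the order of their median reaction energies, each with that median and with the median of how far the bonds have come at its saddle points: a 1,3-dipolar cycloaddition of a nitrile imine to an alkyne, 149 steps: -107.9 kcal/mol, 15%; a transfer of two hydrogens from an amine borane to an imine, 36 steps: -19.1 kcal/mol, 38%; this step's class, 152 steps: +1.4 kcal/mol, 51%. Within 3 points of the median of this step's class: there lie eight of ten or more of its steps, and so much a next step of the class has to allow for; less far the lower that next step's reaction energy.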